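The bonds to be made in `CC(=O)[C:9]#[N+:6][O-:8].c1cncc([C:4]#[CH:1])c1>>CC(=O)[c:9]1[n:6][o:8][cH:1][c:4]1-c1cccnc1` are C9-C4 and O8-C1. No drawn bond is broken outright, while C9-N6 and C4-C1 are triple bonds on the left and bonds of a ring on the right. As drawn, from left to right, this step is a 1,3-dipolar cycloaddition of a nitrile oxide to an alkyne.

What does the nitrile oxide `CC(=O)[C:9]#[N+:6][O-:8]` bring? Its chain runs C9, N6, O8. C9 is triple-bonded to N6, N6 bears the formal positive charge, and O8, singly bonded to N6, bears the formal negative charge. Beyond the chain, C9 carries an acetyl group, whose carbonyl carbon is bonded directly to C9. That group keeps all its bonds in this step.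

What does the alkyne `[CH:1]#[C:4]c1cccnc1` bring? Its triple bond is C4-C1. C1 is the terminal carbon and bears one hydrogen. C4 bears a six-membered pyridine ring, joined through a ring carbon with a single carbon between it and the ring nitrogen. The ring nitrogen is no reacting atom, and no bond of the pyridine ring changes.

Which end of the nitrile oxide meets which end of the alkyne? As drawn, C9 bonds to C4, the alkyne carbon bearing the pyridine ring, and O8 bonds to C1, the carbon bearing hydrogen. At the saddle point the reacting atoms C9, N6, O8, C1 and C4 form a ring of five atoms.

What is new in the product `CC(=O)[c:9]1[n:6][o:8][cH:1][c:4]1-c1cccnc1`? A five-membered ring holds N6 next to O8, and the formal charges are gone. In it C9 bears the acetyl group, C4 the pyridine ring and C1 its hydrogen.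

Geometries from B3LYP-D3(BJ)/def2-SVP; on them electronic energies in the gas phase, barriers from the separated molecules. This step's barrier reads 18.1 kcal/mol at M06-2X/def2-TZVP and 14.7 kcal/mol at ωB97M-V/def2-TZVP, a move by -3.4 kcal/mol. The class's own record, 107 steps computed alike: a median move of -2.9 kcal/mol, eight of ten from -3.8 kcal/mol to -1.5 kcal/mol: this step lies inside that span. A next step of this class computed alike: its barrier at M06-2X/def2-TZVP plus the class's median, give or take 1.4 kcal/mol, is what to expect at ωB97M-V/def2-TZVP: it held in eight of ten or more of these steps. Held against this step: the sum, 15.2 kcal/mol, lies 0.5 kcal/mol from the barrier at ωB97M-V/def2-TZVP, 14.7 kcal/mol: inside the allowance.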